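The 3-fluorophenyl member is drawn as `[CH:4]#[N+:8][CH2-:6].Fc1cccc([C:5]#[CH:7])c1>>Fc1cccc([C:5]2=[CH:7][CH:4]=[N:8][CH2:6]2)c1`, and the dimethoxymethyl member as `[CH:4]#[N+:8][CH2-:6].COC(OC)[C:5]#[CH:7]>>COC(OC)[C:5]1=[CH:7][CH:4]=[N:8][CH2:6]1`.

Each of the two reactions drawn here, read from left to right, is a 1,3-dipolar cycloaddition of a nitrile ylide to an alkyne.

The single change between the two structures is the group on C5: the 3-fluorophenyl member carries there a benzene ring joined through one ring carbon, with a fluorine atom meta to that link, and the dimethoxymethyl member carries one carbon bearing a hydrogen and two methoxy groups. That group sits directly on a reacting atom, C5, which gains a new bond in the reaction. The rest of each alkyne is a triple bond from C5 to C7, and C7 holds a terminal hydrogen. The nitrile ylide is one molecule, common to both members: C4 holds a hydrogen and a triple bond to N8, which has a formal positive charge, and N8 is bonded to C6, a methylene end with a formal negative charge. In both reactions two bonds form, C4-C7 and C6-C5, and no bond breaks as drawn. C7-C5 goes from a triple to a double bond. Each product is an uncharged five-membered ring of four carbon atoms and one nitrogen atom. Around that ring, C5 is double-bonded to C7, C7 is joined to C4, C4 is double-bonded to N8, and C6 is a methylene carbon between N8 and C5, with the varied group on C5.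

The two barriers have the same kind of zero: the separated molecules; the geometries come from B3LYP-D3(BJ)/def2-SVP for both kinds of energy, the harmonic frequencies from the same level; which barrier is the lower is said only for gaps over 1.0 kcal/mol; the barriers are given at B3LYP-D3(BJ)/def2-SVP, in the gas phase, all of them; a free energy here means 298.15 K and an ideal gas at 1 atm for every molecule; the free energy, unlike the electronic energy, counts that two separate molecules give up free motion to reach one saddle point.

In electronic energy the barrier is 5.4 kcal/mol for the 3-fluorophenyl member and 3.5 kcal/mol for the dimethoxymethyl member; the gap is 1.9 kcal/mol, and the lower barrier is the dimethoxymethyl member's.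

In free energy, the 3-fluorophenyl member has a barrier of 17.3 kcal/mol and the dimethoxymethyl member one of 15.9 kcal/mol: the two lie 1.4 kcal/mol apart, and the dimethoxymethyl member has the lower barrier.

The change from electronic energy to free energy moves the 3-fluorophenyl member's barrier by +11.9 kcal/mol and the dimethoxymethyl member's by +12.4 kcal/mol; the gap, the dimethoxymethyl member's barrier less the 3-fluorophenyl member's, goes from -1.9 kcal/mol to -1.4 kcal/mol: a move of 0.5 kcal/mol.

Among 136 counted pairs that 153 reactions of the class form, by size, the median move is 12.6 kcal/mol for a barrier and 0.5 kcal/mol for a gap, and eight gaps of ten move by 1.1 kcal/mol or less; of the 99 pairs whose gap is called in electronic energy, the order in free energy is the same in 86, the reverse in 1 and too close to call in 12; the count takes in this pair too.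

As for a further pair of this class, the gap in free energy is usually found within 1.1 kcal/mol of the gap in electronic energy; a single barrier is another matter: its median move, 12.6 kcal/mol, is at least twice the gap's, 0.5 kcal/mol; none of these numbers says how accurate the harmonic treatment is.

This pair's gap moves by 0.5 kcal/mol, within the allowance of 1.1 kcal/mol; the order of the two holds, with the dimethoxymethyl member the lower in electronic energy as in free energy.

How often such an estimate holds was counted on some computed cases of the class; for further cases it may hold less often.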